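Look at what the forecaster had in hand: the two reactants, `C=CC` and `OCCO`, the two products, `C=O` and `CC(C)CO`, and the bonds that change. What was missing? Every number of the calculation. Here is the reaction with its labels: `C[CH:5]=[CH2:3].O[CH2:9][CH2:1][OH:6]>>[O:6]=[CH2:1].C[CH:5]([CH3:3])[CH2:9]O`.

Read the drawing yourself before we go on. In the reactants H6 sits on O6, and C1 is bonded to C9. In the products the former H6 sits on C3, and C9 is bonded to C5. H6-C3 forms and C9-C5 forms. O6-H6 breaks and C1-C9 breaks. C1-O6 rises to a double bond, and C5-C3 drops to a single bond. The reacting atoms at the transition state make a ring of six atoms.

How did the forecaster get from there to a barrier? The forecaster reasoned that a saturated carbon handed from one carbon to another would be forced toward five neighbours. It reasoned that the alkene carries no polarising group that could help. The hydroxyl group on the migrating carbon was expected to take a little off the barrier by steadying radical or cationic character there. Putting the hydrogen on the terminal carbon should, in the forecaster's view, leave positive character on the more substituted carbon. The forecaster concluded that the barrier would be a high one.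

And the look of the transition state? The forecaster counted the bonds lost against the bonds won and expected an energy balance close to zero or slightly on the product side. The forecaster inferred that the transition state would be central. For the two carbon-carbon distances it reasoned that transfers of a carbon group should have long partial bonds on both sides. The breaking bond was expected to be well stretched, since formaldehyde formation was thought to drive it. The forming bond should, the forecaster thought, be slightly longer than the breaking one.

The saddle point and the energies are the RGD1 data set's: electronic energies at B3LYP-D3/TZVP in the gas phase, each side as the set optimised it, each molecule on its own. The set assigned the saddle point to this reaction with a trained classifier and reports no path followed from it at a DFT level. Bond orders (Wiberg, IAO basis) and IAO charges are ours, at B3LYP-D3(BJ)/def2-SVP on the set's geometries.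

Begin with the geometry of the ring. Where does the breaking carbon-carbon bond stand? The optimised saddle point has C1-C9 measuring 2.06 Å at the transition state, and the forecast of 2.10 Å for C1-C9 came out 0.04 Å too long, which counts as a hit. Its forming counterpart comes next, with C9-C5 measuring 2.53 Å. For that distance, the forecast of 2.20 Å for C9-C5 came out 0.33 Å too short.

What about the hydrogen? The same structure shows H6-C3 measuring 1.17 Å and O6-H6 measuring 1.57 Å.

Lengths are one measure, bond orders another. How far has each bond come? For the two bonds to hydrogen: H6-C3 has made 72% of its change in bond order, and O6-H6 has made 78% of its change in bond order. For the two carbon-carbon bonds: C1-C9 has made 51% of its change in bond order, and C9-C5 has made 33% of its change in bond order. Across the two pairs, at the transition state, H6-C3 is further along than C9-C5, and at the transition state, C1-C9 is less advanced than O6-H6. On average the four forming and breaking bonds stand at 59% of their change in bond order at the transition state. On the position of the saddle point, the blind forecast that the transition state would be central holds: the transition state is central.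

Now the energies. For the balance between the two sides the calculation gives a reaction energy that comes to -8.1 kcal/mol. The way back has a reverse barrier above the separate products that comes to 87.7 kcal/mol. And how high is the forward climb? The computed answer is a 79.5 kcal/mol barrier above the separate reactants; the blind forecast of 75.0 kcal/mol for the barrier came out 4.5 kcal/mol too low. A second calculation, at the more reliable ωB97M-V/def2-TZVP//B3LYP-D3(BJ)/def2-SVP and with each molecule at its lowest located minimum, gives this step a forward barrier of 91.8 kcal/mol.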